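Study note, forecast against calculation, one boron shift. The forecaster could see the structures, the bonds that change, the level, the medium and the question being asked. It could see no number of the calculation: no energy, no distance, no bond order. The drawing it had is this: `COC(OC)/[CH:5]=[CH:9]/[CH2:3][B:1]1OCCO1>>COC(OC)[C@@H:5]([CH:9]=[CH2:3])[B:1]1OCCO1`. The step drawn here, read from left to right, is a 1,3-borotropic shift of an allylboron compound.

Reading the drawing first. On the left, B1 is bonded to C3, the methylene end of the three-carbon chain C3, C9, C5, and the double bond lies between C9 and C5. C5 carries the dimethoxymethyl group. The boron also carries a ring closed through two oxygens and a two-carbon bridge, and that ring comes through the step untouched. On the right, B1 is bonded to C5, and the chain ends in a terminal alkene. So B1-C5 forms and B1-C3 breaks, while C3-C9 rises to a double bond and C9-C5 drops to a single bond.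

Now the forecaster's line of thought. The forecaster pictured boron partially bonded to C3 and C5 at once, with its empty p orbital engaging the allyl pi system. The forecaster reasoned that the two ring oxygens would donate into that empty orbital and leave boron a weak Lewis acid. A weak Lewis acid should engage the allyl pi system poorly, and that was expected to push the barrier up. The forecaster judged that the acetal group on C5 would offer little stabilization to a partial positive charge on that carbon. That should push the barrier up as well. A weakly acidic boron was expected to stay far from both C3 and C5 at the transition state. The forecaster reasoned that B1-C5 would be slightly longer than B1-C3, since the secondary carbon should bond later. The forecaster concluded that the transition state would be symmetric in bonding and central.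

Now to the calculation. What follows is electronic energy at ωB97M-V/def2-TZVP on geometries from B3LYP-D3(BJ)/def2-SVP in the gas phase, with each barrier counted from the minimum at the reactant end of the path, wherever nothing else is named.

How high is the climb? The calculation gives a 39.2 kcal/mol barrier at ωB97M-V/def2-TZVP//B3LYP-D3(BJ)/def2-SVP in the gas phase, in electronic energy, above the minimum at the reactant end of the path. The blind forecast of 30.0 kcal/mol for the barrier in electronic energy above the minimum at the reactant end of the path at ωB97M-V/def2-TZVP//B3LYP-D3(BJ)/def2-SVP in the gas phase lies 9.2 kcal/mol under the calculated value.

Next the bond that breaks: the path starts from a B1-C3 distance of 1.57 Å at the reactant end of the path and arrives at a B1-C3 distance of 1.87 Å at the transition state. The forecast of 2.25 Å for B1-C3 is 0.38 Å longer than the calculated value.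

Then the bond that forms. The path ends at a B1-C5 distance of 1.58 Å at the product end of the path. The optimised structure of the saddle region has a B1-C5 distance of 1.83 Å at the transition state. The forecast of 2.30 Å for B1-C5 is 0.47 Å longer than the calculated value. B1-C3 at the transition state, 1.87 Å, is longer than B1-C5, 1.83 Å.

A note on terms for the rest: by bond order is meant the Wiberg bond order in the IAO basis, by charge the IAO charge, at B3LYP-D3(BJ)/def2-SVP.

What does the bonding look like at the top? The two bonds to boron come out with a bond order of 0.50 for B1-C5 at the transition state and a bond order of 0.50 for B1-C3. Along the carbon chain, the calculation has a bond order of 1.30 for C3-C9 and a bond order of 1.25 for C9-C5.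

How far has each bond to boron come? B1-C5 stands at 53% of its change in bond order, and B1-C3 stands at 49% of its change in bond order. On average the two forming and breaking bonds stand at 51% of their change in bond order. At the transition state, B1-C5 and B1-C3 are about equally far along. For the pair, the computed measure is a synchronicity of 0.96 at the transition state. The path has a single stage. The blind forecast that the transition state would be central holds: the transition state is central.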